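`n1[cH:4][c:5](-[c:7]2[cH:3]ccc[c:6]2[Cl:9])[c:1](nc1)N1CCC(c2nc[nH]c2C)C[CH2:8]1`

Start with the rings: a pyrimidine and a benzene ring carrying chlorine are joined directly by the single bond C5-C7, and the pyrimidine also holds, through C1, the nitrogen of a piperidine ring, whose far carbon carries an imidazole with a methyl group. You asked what it takes to swing one of those rings past the other, and the drawing is the place to begin: `n1[cH:4][c:5](-[c:7]2[cH:3]ccc[c:6]2[Cl:9])[c:1](nc1)N1CCC(c2nc[nH]c2C)C[CH2:8]1`. The bond to watch is C5-C7, the only link between the pyrimidine and the benzene ring. What happens here is the passage of two linked aromatic rings through a common plane. Next to the axis, C4 bears a hydrogen, C1 bears a nitrogen substituent, C3 bears a hydrogen and C6 bears a chlorine. Two further labels matter: H8 sits on a piperidine carbon bonded to that ring's nitrogen, and H3 is the label of the hydrogen on C3. Both geometries and energies were computed with a neural network potential named OrbMol v2.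

The forecaster judged this crossing the easier of the two, because chlorine passed the small hydrogen on C4 while the hydrogen on C3 passed the piperidine nitrogen, and the other crossing forced chlorine against the amine. Even so, the forecaster counted a contact on each side of the axis at once, and reasoned that this path cost clearly more than a biaryl with a single neighbouring group. Some relief seemed available, the forecaster thought, as the edge of the pyrimidine at C4 lay open beside a ring nitrogen and the angles at C5 and C7 could splay. The forecaster also saw that the piperidine nitrogen could twist and pyramidalize to carry H8 away from H3, though at the price of part of the amine's donation into the electron-poor pyrimidine. The gain in conjugation between the rings in the flat form looked small against these strains, and that balance set the forecaster's barrier. For the start, the forecaster reasoned that chlorine and the amine pushed the rings well away from coplanarity, while a little conjugation and the attraction of facing edges held them short of perpendicular.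

Take the geometry of the calculated path first, and the energy after it. The twist of one ring against the other goes from about 60° in the first minimum to 16° in the transition state and to about 65° in the second minimum. On the twist at the start the forecaster said 68°, which is about 8° too wide. At the transition state C1 faces C3 and C4 faces C6, and the torsion C1-C5-C7-C6 is 160° in the transition state. Where C1 passes C3, H8···H3 closes to 1.96 Å in the transition state, and where C4 passes C6, H4···Cl9 closes to 2.40 Å at the saddle. For the hinge itself, read a bond and then an angle. In the first minimum C5-C7 is 1.48 Å, at the transition state 1.49 Å, in the second minimum 1.49 Å. The angle C5-C7-C3 is 120° in the first minimum, 121° at the saddle point and 119° in the second minimum. Energies are gas-phase electronic energy, counted from the starting minimum, unless noted. The crossing passes over a saddle point 17.9 kcal/mol above the start in electronic energy. The path was traced from a single starting conformer. Here is the verdict on the energy: the forecast of 11.0 kcal/mol for the barrier in electronic energy ended up 6.9 kcal/mol too low. The calculation also gives 19.2 kcal/mol as the free energy of activation at 298 K (Grimme's treatment of low modes). The potential approximates ωB97M-V/def2-TZVPD. The end minus the start is 0.6 kcal/mol in electronic energy, too little to call one the lower. In free energy at 298 K, the end minus the start is 0.4 kcal/mol. A second flat form, C1 beside C6, was left out.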